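`O=[N+]([O-])/[CH:8]=[CH:7]/[CH2:6][SiH3:5]`

On the left of the drawing, a nitro group stands on C8, one end of a carbon-carbon double bond, and a silyl group with its silicon Si5 stands on C6, the methylene carbon next to the other end, C7. The step as drawn is `O=[N+]([O-])/[CH:8]=[CH:7]/[CH2:6][SiH3:5]>>O=[N+]([O-])[C@H:8]([CH:7]=[CH2:6])[SiH3:5]`. The step drawn here, read from left to right, is a 1,3-silyl shift of an allylsilane. On the right, Si5 stands on C8, which now carries the nitro group as well, and C6 has become a methylene end. Si5-C8 forms, Si5-C6 breaks, C6-C7 rises to a double bond, and C7-C8 drops to a single bond.

How high is the saddle point between these two ends? How far does that figure move when the kind of energy changes, and how far when the level of theory changes on the same geometries? Throughout, energies are given in electronic energy at ωB97M-V/def2-TZVP//B3LYP-D3(BJ)/def2-SVP in the gas phase, unless something else is named, and a barrier is counted from the reactant at its lowest located minimum. For this step the calculation finds a barrier of 43.5 kcal/mol in electronic energy above the reactant at its lowest located minimum at ωB97M-V/def2-TZVP//B3LYP-D3(BJ)/def2-SVP in the gas phase.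

Zero-point energy is the vibrational energy that a molecule retains in its lowest vibrational state. With this term included, the step has a barrier of 42.7 kcal/mol in electronic energy with zero-point energy above the reactant at its lowest located minimum at ωB97M-V/def2-TZVP//B3LYP-D3(BJ)/def2-SVP in the gas phase. Enthalpy comes next, and here the step has a barrier of 42.1 kcal/mol in enthalpy above the reactant at its lowest located minimum at ωB97M-V/def2-TZVP//B3LYP-D3(BJ)/def2-SVP in the gas phase. Read as a shift, going from electronic energy to enthalpy at B3LYP-D3(BJ)/def2-SVP in the gas phase lowers the barrier, counted from the reactant at its lowest located minimum, by 1.4 kcal/mol. For the free energy, the harmonic treatment gives a barrier of 44.0 kcal/mol in free energy (harmonic, 1 atm) above the reactant at its lowest located minimum at ωB97M-V/def2-TZVP//B3LYP-D3(BJ)/def2-SVP in the gas phase. Treating the low modes after Grimme gives a barrier of 43.6 kcal/mol in free energy (low modes after Grimme, 1 atm) above the reactant at its lowest located minimum at ωB97M-V/def2-TZVP//B3LYP-D3(BJ)/def2-SVP in the gas phase. With the other standard state, the harmonic treatment gives a barrier of 44.0 kcal/mol in free energy (harmonic, 1 M) above the reactant at its lowest located minimum at ωB97M-V/def2-TZVP//B3LYP-D3(BJ)/def2-SVP in the gas phase, and the Grimme treatment gives a barrier of 43.6 kcal/mol in free energy (low modes after Grimme, 1 M) above the reactant at its lowest located minimum at ωB97M-V/def2-TZVP//B3LYP-D3(BJ)/def2-SVP in the gas phase.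

The next comparison keeps the geometries and changes the level of theory. With the saddle point and the minima on both sides kept as optimised at B3LYP-D3(BJ)/def2-SVP, the barrier in electronic energy above the reactant at its lowest located minimum in the gas phase comes to 44.5 kcal/mol at B3LYP-D3(BJ)/def2-SVP, 42.9 kcal/mol at B3LYP-D3(BJ)/def2-TZVP, 44.6 kcal/mol at ωB97X-D/def2-TZVP and 43.5 kcal/mol at ωB97M-V/def2-TZVP. Set against the geometry's own level, going from B3LYP-D3(BJ)/def2-SVP to B3LYP-D3(BJ)/def2-TZVP//B3LYP-D3(BJ)/def2-SVP, in electronic energy in the gas phase, lowers the barrier, counted from the reactant at its lowest located minimum, by 1.6 kcal/mol. In the same comparison, going from B3LYP-D3(BJ)/def2-SVP to ωB97X-D/def2-TZVP//B3LYP-D3(BJ)/def2-SVP, in electronic energy in the gas phase, moves the barrier, counted from the reactant at its lowest located minimum, by 0.1 kcal/mol, which counts as about the same.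

The path ends in a reaction energy in electronic energy between the minima at the two ends of the path at B3LYP-D3(BJ)/def2-SVP in the gas phase that comes to 4.2 kcal/mol. The step shows a reaction energy in electronic energy between the minima at the two ends of the path at ωB97M-V/def2-TZVP//B3LYP-D3(BJ)/def2-SVP in the gas phase that comes to 3.4 kcal/mol.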